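A: Start from the drawing: `O=[c:1]1[o:2][n:3][c:6](-[c:8]2ccc(-c3ccco3)cc2)[o:5]1>>O=[C:1]=[O:2].c1coc(-c2cc[c:8]([N:3]=[C:6]=[O:5])cc2)c1`. C6 carries the aryl ring through C8, and that ring bears a furan ring para to C8. In the five-membered ring, C1 carries the exocyclic carbonyl oxygen and sits between O2 and O5. N3 sits between O2 and C6, and O5 closes the ring back to C6.

B: Which bonds must change between the two sides?

A: C8-N3 forms, and C8-C6, N3-O2 and C1-O5 break. C1 leaves with O2 as carbon dioxide, and C6 keeps O5 and N3 in the isocyanate. As drawn, from left to right, this step is a loss of carbon dioxide from a dioxazolone to an isocyanate (the Lossen type).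

B: And what would one expect from those structures alone?

A: The forecaster reasoned that the aryl ring would slide across from C6 to N3 as the ring opened. The cost of stretching the nitrogen-oxygen and ring carbon-oxygen bonds should set the barrier, before the new bond or the carbon dioxide paid anything back. The forecaster thought the furyl group would ease the migration somewhat. The forecaster judged the ring fragile to heat yet isolable, and it inferred its barrier from that.

B: And the energy of the whole step?

A: The forecaster expected the step to run downhill because a weak nitrogen-oxygen bond would be traded for carbon dioxide and an isocyanate with two strong cumulated double bonds.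

B: How high is the saddle point, then?

A: Energies are given in electronic energy at ωB97M-V/def2-TZVP//B3LYP-D3(BJ)/def2-SVP in the gas phase, unless something else is named, and a barrier is counted from the reactant at its lowest located minimum. For this saddle point the calculation gives a 45.2 kcal/mol barrier in electronic energy above the reactant at its lowest located minimum at ωB97M-V/def2-TZVP//B3LYP-D3(BJ)/def2-SVP in the gas phase. The blind forecast of 37.0 kcal/mol for the barrier in electronic energy above the reactant at its lowest located minimum at ωB97M-V/def2-TZVP//B3LYP-D3(BJ)/def2-SVP in the gas phase came out 8.2 kcal/mol too low.

B: Is there a second place to count from?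

A: Yes, the minimum at the reactant end of the path. Counted from there, the path shows a 45.2 kcal/mol barrier in electronic energy above the minimum at the reactant end of the path at ωB97M-V/def2-TZVP//B3LYP-D3(BJ)/def2-SVP in the gas phase.

B: What happens on the same geometries with other functionals?

A: On the geometries optimised at B3LYP-D3(BJ)/def2-SVP, the saddle point's and those of the minima on both sides, the barrier in electronic energy above the reactant at its lowest located minimum in the gas phase comes to 41.8 kcal/mol at B3LYP-D3(BJ)/def2-SVP, 46.3 kcal/mol at PBE0-D3(BJ)/def2-TZVP, 49.5 kcal/mol at ωB97X-D/def2-SVP, 46.0 kcal/mol at ωB97X-D/def2-TZVP and 45.2 kcal/mol at ωB97M-V/def2-TZVP.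

B: And the shifts from the level of the geometries?

A: There are three of them. Set against B3LYP-D3(BJ)/def2-SVP, PBE0-D3(BJ)/def2-TZVP//B3LYP-D3(BJ)/def2-SVP raises the barrier, counted from the reactant at its lowest located minimum, by 4.5 kcal/mol, both in electronic energy in the gas phase. Next, set against B3LYP-D3(BJ)/def2-SVP, ωB97X-D/def2-SVP//B3LYP-D3(BJ)/def2-SVP raises the barrier, counted from the reactant at its lowest located minimum, by 7.7 kcal/mol, both in electronic energy in the gas phase. And then, set against B3LYP-D3(BJ)/def2-SVP, ωB97X-D/def2-TZVP//B3LYP-D3(BJ)/def2-SVP raises the barrier, counted from the reactant at its lowest located minimum, by 4.2 kcal/mol, both in electronic energy in the gas phase.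

B: What does a continuum medium do to the barrier?

A: Two models were tried for each of two solvents. Going from the gas phase to a conductor-like polarizable continuum model of acetonitrile at B3LYP-D3(BJ)/def2-SVP, in electronic energy, lowers the barrier, counted from the reactant at its lowest located minimum, by 1.5 kcal/mol, and going from the gas phase to the SMD (solvation model based on density) continuum model of acetonitrile at B3LYP-D3(BJ)/def2-SVP, in electronic energy, lowers the barrier, counted from the reactant at its lowest located minimum, by 1.7 kcal/mol. For the other solvent, going from the gas phase to a conductor-like polarizable continuum model of toluene at B3LYP-D3(BJ)/def2-SVP, in electronic energy, moves the barrier, counted from the reactant at its lowest located minimum, by 0.7 kcal/mol, which counts as about the same, and going from the gas phase to the SMD (solvation model based on density) continuum model of toluene at B3LYP-D3(BJ)/def2-SVP, in electronic energy, moves the barrier, counted from the reactant at its lowest located minimum, by 0.7 kcal/mol, which counts as about the same.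

B: Where does the step lead?

A: The path closes with a reaction energy of -40.3 kcal/mol in electronic energy between the minima at the two ends of the path at ωB97M-V/def2-TZVP//B3LYP-D3(BJ)/def2-SVP in the gas phase. The same path also shows a reaction energy of -45.1 kcal/mol in electronic energy between the minima at the two ends of the path at B3LYP-D3(BJ)/def2-SVP in the gas phase. The step carries a reaction energy of -37.5 kcal/mol in electronic energy between the separate, relaxed molecules of the two sides at ωB97M-V/def2-TZVP//B3LYP-D3(BJ)/def2-SVP in the gas phase. The blind forecast of -45.0 kcal/mol for the reaction energy in electronic energy between the separate, relaxed molecules of the two sides at ωB97M-V/def2-TZVP//B3LYP-D3(BJ)/def2-SVP in the gas phase came out 7.5 kcal/mol too low.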